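The forecaster saw the two drawn sides of the step, the list of bonds that change, and the name of the method and medium; it saw no geometry, no energy and no bond order. The step is `N[C:1](N)(N)[C:6](=O)[NH2:7]>>N[CH:1](N)N.O=[C:6]=[NH:7]`. In the reactant `[NH2:7][C:6](=O)[C:1](N)(N)N` the carbon C1 carries three amino groups and the amide carbon C6, and C6 carries an oxygen and the nitrogen N7, which holds H7. On the product side stand two molecules, `N[CH:1](N)N` and `[NH:7]=[C:6]=O`. Between the two pictures C1-H7 forms, N7-H7 breaks and C1-C6 breaks. The atoms C1, C6, N7 and H7 make up a ring of four atoms at the transition state.

The forecaster reasoned that a hydrogen shift around so tight a ring would suffer from poor orbital overlap. It reasoned that the hydrogen would have to bridge a carbon-carbon bond that is itself stretching, so that the barrier should lie above those of transfers through six centres. The forecaster thought that the three amino groups would stabilise a cation-like C1 by lone-pair donation, and that this should make the cleavage of C1-C6 easier. In the forecaster's view the fragment of C6 and N7 would be a good leaving group. The forecaster argued that H7 would leave N7 with protic character while C1 would prefer a hydride, so it expected the barrier to stay high in spite of the help from the amino groups. For the geometry the forecaster pictured the hydrogen roughly between its two partners, and it guessed a length for each of the two bonds to H7 accordingly. The forecaster reasoned that stabilisation at C1 would let the cleavage advance while the hydrogen transfer was only partly done, and it expected a central transition state overall.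

Now the saddle point itself. The optimised geometry has C1-H7 at 1.45 Å and N7-H7 at 1.33 Å and C1-C6 at 2.08 Å at the transition state. A word on terms: by bond order is meant the Wiberg bond order in the IAO basis, by charge the IAO charge, at B3LYP-D3(BJ)/def2-SVP on the data set's geometries. On the hydrogen's new bond, C1-H7 has made 30% of its change in bond order at the transition state. On the two breaking bonds, N7-H7 has made 61% of its change in bond order, and C1-C6 has made 61% of its change in bond order. On the hydrogen's two bonds: at the transition state, C1-H7 is less advanced than N7-H7. Over the whole set, the three forming and breaking bonds have made 50% of their change in bond order on average at the transition state. The remaining ring bond appears as C6-N7 with a bond order of 1.55. The charges at the ends of the forming bond are a charge of 0.33 e on H7 and a charge of 0.18 e on C1.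

The question of height needs a convention: the level is B3LYP-D3/TZVP in the gas phase and the energies are given in electronic energy, unless something else is named; a barrier is counted from the reactant as the data set optimised it on its own. The RGD1 data set reports no path followed from this saddle point at a DFT level; it assigned the saddle point to this reaction with a trained classifier; the energies, at B3LYP-D3/TZVP, are the set's own, and the bond orders and charges are ours, at B3LYP-D3(BJ)/def2-SVP on the set's geometries. The calculation gives a barrier of 90.3 kcal/mol in electronic energy at B3LYP-D3/TZVP in the gas phase (above the reactant as the data set optimised it on its own). Between the two sides the calculation gives a 19.5 kcal/mol reaction energy in electronic energy at B3LYP-D3/TZVP in the gas phase (between the molecules of the two sides, each as the data set optimised it on its own). For the way back it gives a 70.8 kcal/mol reverse barrier in electronic energy at B3LYP-D3/TZVP in the gas phase (above the separate products, each as the data set optimised it on its own).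

The verdicts come item by item. On the height: the blind forecast of 58.0 kcal/mol for the barrier in electronic energy at B3LYP-D3/TZVP in the gas phase (above the reactant as the data set optimised it on its own) lies 32.3 kcal/mol under the calculated value. On the forming bond: the blind forecast of 1.45 Å for C1-H7 at the transition state is exactly the calculated value and counts as a hit. On the breaking bond to hydrogen: the forecast of 1.30 Å for N7-H7 is 0.03 Å shorter than the calculated value and counts as a hit. On the position of the saddle point: the blind forecast that the transition state would be central holds: the saddle point is central.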